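Which bonds have to be made and which have to give way, named atom by atom, in `C[N-:3][N+:8]#[C:2]C(F)(F)F.CC(=O)[C:7](C)=[CH2:6]>>CC(=O)[C@@:7]1(C)[C:2](C(F)(F)F)=[N:8][N:3](C)[CH2:6]1`?

As drawn, from left to right, this step is a 1,3-dipolar cycloaddition of a nitrile imine to an alkene.

C2-C7 and N3-C6 are the two new bonds. Nothing breaks outright. C7-C6 drops to a single bond, and C2-N8, drawn triple on the left, is drawn double on the right.

What does each molecule on the left bring to these bonds? The nitrile imine is an open chain of C2, N8 and N3. Its end atom N3 bears a methyl group and the negative formal charge, the middle atom N8 bears the positive formal charge, and the other end atom C2 bears a trifluoromethyl group. The alkene has two different ends: C6 is a methylene end with two hydrogens, and C7 bears a methyl group and an acetyl group.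

What stands on the right? It is one neutral molecule with a five-membered ring, running C7, C2, N8, N3, C6 and back to C7. The formal charges of the left side are gone. C7 now has four different neighbours, namely the methyl group, the acetyl group, C2 and C6, and it is drawn with one definite configuration.

A reaction energy is the difference between the separate, relaxed molecules of the two sides; all energies are electronic energies in the gas phase; the geometries come from B3LYP-D3(BJ)/def2-SVP and stay the same at both levels.

The reaction energy of this step is -58.1 kcal/mol at B3LYP/def2-SVP, -67.3 kcal/mol at B3LYP-D3(BJ)/def2-SVP; that is a shift of -9.2 kcal/mol.

Within the class, over 323 counted steps, shifts run from -9.2 kcal/mol to -5.6 kcal/mol in eight cases of ten, with a median of -7.1 kcal/mol; among those counted, this step lies at the lower end of that span.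

On a further step of the class, the estimate of the reaction energy at B3LYP-D3(BJ)/def2-SVP is the value at B3LYP/def2-SVP less 7.1 kcal/mol, usually to within 2.1 kcal/mol (how far that span reaches from its median); that margin is on the change of level alone.

For this step the rule yields -58.1 kcal/mol less 7.1 kcal/mol, that is -65.2 kcal/mol, where B3LYP-D3(BJ)/def2-SVP gives -67.3 kcal/mol, 2.1 kcal/mol away, inside the margin.

How often such an estimate holds was counted on some computed cases of the class; for further cases it may hold less often.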